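Reading the drawing, the reacting atoms carry an acetyl group at one end and a cyclobutyl group at the other: `C[C:5](=O)[O:8]/[CH:3]=[N:6]/C1CCC1>>C[C:5](=O)[N:6](C1CCC1)[CH:3]=[O:8]`. As drawn, from left to right, this step is a Mumm rearrangement. The reactant is built on the open chain C5, O8, C3, N6. The acetyl carbon C5 carries a methyl group and a doubly bonded oxygen, and its single bond to O8 ties the acetyl group to the chain. O8 is joined to C3, a carbon with one hydrogen and a double bond to N6. N6 holds the cyclobutyl group. That group is a ring of four carbons. The product is an imide: N6 has three carbon neighbours, namely the ring carbon, the acetyl carbon C5 and C3, and it carries no double bond. C3, with its hydrogen, is the carbon of a formyl group on N6. On the product side N6-C5 is the new bond, and O8-C5 is gone: C5 passes from O8 to N6. C3-O8 rises to a double bond, and C3-N6 drops to a single bond. O8, a bridge between two carbons in the reactant, is the formyl oxygen in the product, bound to C3 alone. Both levels are run on one set of geometries, from B3LYP-D3(BJ)/def2-SVP; all energies are electronic energies in the gas phase; a reaction energy is the difference between the reactant and the product, each at its lowest located minimum. The reaction energy of this step is -16.6 kcal/mol at B3LYP-D3(BJ)/def2-SVP, -13.7 kcal/mol at ωB97M-V/def2-TZVP; that is a shift of +2.9 kcal/mol. Among the 147 steps counted for this class, shifts run from +1.5 kcal/mol to +3.1 kcal/mol in eight cases of ten, with a median of +2.3 kcal/mol; among those counted, this step lies inside that span. For a further step of this class, the reaction energy at ωB97M-V/def2-TZVP is estimated as the one at B3LYP-D3(BJ)/def2-SVP plus 2.3 kcal/mol, with a margin of 0.8 kcal/mol, that span's farthest reach from its median; such a margin covers the move from one level to the other and says nothing of the error left at the second. Worked on this step, -16.6 kcal/mol plus 2.3 kcal/mol makes -14.3 kcal/mol, where ωB97M-V/def2-TZVP gives -13.7 kcal/mol, a gap of 0.6 kcal/mol, inside the margin.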